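What sits on the reacting atoms of `COB(OC)[C:11]1=[CH:4][C@@H:9]2[CH:3]=[C:5](C)[C@H:8]1[O:10][C:2]2=O>>COB(OC)[c:11]1[cH:8][c:5](C)[cH:3][cH:9][cH:4]1.O=[C:2]=[O:10]`, and what sits next to them? C8 bears one hydrogen and O10. Its neighbours are C5, which carries a methyl group, and C11, which carries a boron atom with two methoxy groups. C9 bears one hydrogen and the carbonyl carbon C2, and its neighbours C3 and C4 each carry one hydrogen. The step drawn here, read from left to right, is a retro-Diels-Alder loss of carbon dioxide from the bicyclic adduct of a 2-pyrone and an alkyne.

How is the reactant built? C8 and C9 are its two bridgeheads, and three bridges join them. One bridge is C4-C11, drawn as a double bond. Another is C3-C5, also drawn as a double bond. The third is the lactone link O10-C2, in which C2 also carries the carbonyl oxygen. The two carbon bridges and the bridgeheads make up a ring of six carbons.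

Which bonds change? Two bonds break: C9-C2 and C8-O10. The lactone bridge is then free of both bridgeheads, and O10-C2 rises to a double bond. In the carbon ring, C9-C3, C9-C4, C5-C8 and C8-C11 gain double-bond character.

What is new in the products? The ring of six carbons is now a benzene ring, and C3-C5 and C4-C11 are bonds of that ring. Beyond the ring, C8 and C9 each bear one hydrogen and nothing else. C2 now bears two doubly bonded oxygens, one of them O10, as carbon dioxide.

Electronic energies in the gas phase, barriers from the reactant at its lowest located minimum; both levels on geometries from B3LYP-D3(BJ)/def2-SVP. From B3LYP-D3(BJ)/def2-SVP to ωB97M-V/def2-TZVP this step's barrier goes from 15.9 kcal/mol to 20.6 kcal/mol: by +4.7 kcal/mol. The class's own record, 357 steps computed alike: a median move of +4.8 kcal/mol, eight of ten from +4.3 kcal/mol to +5.3 kcal/mol: this step lies inside that span. For a next step of this class computed alike, add the class's median to its barrier at B3LYP-D3(BJ)/def2-SVP and allow 0.5 kcal/mol either way for the barrier at ωB97M-V/def2-TZVP: eight of ten or more of the counted steps lay inside. If nothing is added, this step's barrier at B3LYP-D3(BJ)/def2-SVP is 4.7 kcal/mol off the one at ωB97M-V/def2-TZVP; once the median is added the distance is 0.1 kcal/mol (the sum: 20.7 kcal/mol): within the allowance. This step belongs to the 357 steps counted.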